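The reaction on the page is `CCC[C:9]#[N+:2][S-:7].C[C:1]#[C:6]c1ncco1>>CCC[c:9]1[n:2][s:7][c:6](-c2ncco2)[c:1]1C`, and I read it as I read any drawing: what sits on each reacting atom. On the left stands a nitrile sulfide. Its chain of three atoms runs C9, N2, S7. C9 carries a propyl group and is drawn with a triple bond to N2. N2 has the formal plus charge, and S7, at the open end of the chain, has the formal minus charge and carries nothing else. The partner is an internal alkyne. C1 carries a methyl group. C6 carries an oxazole ring, joined through the ring carbon that lies between the ring oxygen and the ring nitrogen. Neither alkyne carbon has a hydrogen on it. So the two ends of the alkyne carry different groups, and the two ends of the nitrile sulfide are different atoms, a carbon and a sulfur. The drawing settles how they pair: C9-C1 is a new bond, and S7-C6 is a new bond. C9-N2 and C1-C6 are triple bonds on the left and ring bonds on the right, with their order going down. The formal charges on N2 and S7 are gone in the drawn product. That product has a five-membered ring of three carbons, one nitrogen and one sulfur. Going round it from S7, the atoms run C6, C1, C9, N2 and back to S7. Each ring carbon keeps its group: the oxazole ring on C6, the methyl group on C1, the propyl group on C9. The oxazole ring, itself five-membered, is carried along, and none of its bonds stands among those that change. How high is the climb to join these two partners?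

Energies are electronic, at B3LYP-D3(BJ)/def2-SVP; the barrier is counted from the complex of the two partners; each number in a solvent rests on single points at the gas-phase geometries and is set against the gas phase; 0.5 kcal/mol or less counts as about the same. Across this step the calculation gives a barrier of 19.8 kcal/mol in the gas phase. In acetonitrile the conductor-like model lowers the barrier by 1.4 kcal/mol and SMD lowers it by 1.0 kcal/mol. In toluene the conductor-like model lowers the barrier by 0.5 kcal/mol and SMD raises it by 0.6 kcal/mol: the first counts as about the same as in the gas phase. Of the two solvents in the conductor-like model, acetonitrile gives the lower barrier, by 0.9 kcal/mol. Charges are IAO charges. The labelled atoms are C9, N2 and S7 of the nitrile sulfide and C1 and C6 of the alkyne, where C9-C1 and S7-C6 form and C9-N2 and C1-C6 go down in order. The labelled atoms bear about as much charge, whatever its sign, at the transition state as at the reactant end of the path. Take 100 steps computed alike whose labelled atoms bear about as much charge, signs aside, at the transition state: acetonitrile in the conductor-like model lowers the barrier in 48 of them, leaves it about the same in 35 and raises it in 17; this step is among the 48 with the lower barrier; in SMD acetonitrile lowers this step's barrier.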